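I start with the bonds in `C1CC1[N+:9](=[CH2:5])[O-:7].C[C:6](C=O)=[CH2:1]>>C[C@:6]1(C=O)[CH2:5][N:9](C2CC2)[O:7][CH2:1]1`. C5-C6 has to form, and O7-C1 has to form. C5-N9 drops to a single bond, and C6-C1 drops to a single bond. I place the atoms next. C5 is the methylene carbon on N9, and O7 is the oxygen on N9. N9 also carries the cyclopropyl ring. C6 bears the methyl and the formyl group, and C1 is the methylene end of that alkene. N9 has the formal plus charge and O7 the formal minus charge. In the product both atoms are neutral. C6, C5, N9, O7 and C1 are joined in a row that closes on itself, so the product has a ring of five atoms.

As drawn, from left to right, this step is a 1,3-dipolar cycloaddition of a nitrone to an alkene.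

Now I fix where the structures come from. The saddle point and the minima on both sides were optimised at B3LYP-D3(BJ)/def2-SVP. The saddle point is exo, and in it the formyl C=O is s-trans to the reacting C6-C1 double bond. Every other level here is a single point on those geometries. That leaves me with open questions. How high is this barrier at each level? What does the reaction energy come to at each level? How far does each barrier stand from the value at the geometry's own level?

Before any number, I fix the convention: unless something else is named, an energy here is an electronic energy at B3LYP-D3(BJ)/def2-SVP in the gas phase and a barrier is counted from the separated molecules. My starting value is a 7.6 kcal/mol barrier at B3LYP-D3(BJ)/def2-SVP in the gas phase, in electronic energy, above the separated molecules. I take the other levels one functional after another, and one basis set after another. The list opens with an 8.0 kcal/mol barrier at M06-2X/6-31G(d)//B3LYP-D3(BJ)/def2-SVP in the gas phase, in electronic energy, above the separated molecules. Next I write down a 10.5 kcal/mol barrier at M06-2X/6-311+G(d,p)//B3LYP-D3(BJ)/def2-SVP in the gas phase, in electronic energy, above the separated molecules. Then comes a 12.4 kcal/mol barrier at M06-2X/def2-TZVP//B3LYP-D3(BJ)/def2-SVP in the gas phase, in electronic energy, above the separated molecules. The list closes with an 11.7 kcal/mol barrier at ωB97X-D/6-311+G(d,p)//B3LYP-D3(BJ)/def2-SVP in the gas phase, in electronic energy, above the separated molecules.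

Now the reaction energies, in the same order. The calculation gives a reaction energy of -24.4 kcal/mol at B3LYP-D3(BJ)/def2-SVP in the gas phase, in electronic energy, between the separate, relaxed molecules of the two sides. I note a reaction energy of -34.4 kcal/mol at M06-2X/6-31G(d)//B3LYP-D3(BJ)/def2-SVP in the gas phase, in electronic energy, between the separate, relaxed molecules of the two sides. Then I take a reaction energy of -29.6 kcal/mol at M06-2X/6-311+G(d,p)//B3LYP-D3(BJ)/def2-SVP in the gas phase, in electronic energy, between the separate, relaxed molecules of the two sides. Next stands a reaction energy of -27.5 kcal/mol at M06-2X/def2-TZVP//B3LYP-D3(BJ)/def2-SVP in the gas phase, in electronic energy, between the separate, relaxed molecules of the two sides. My final entry here is a reaction energy of -27.7 kcal/mol at ωB97X-D/6-311+G(d,p)//B3LYP-D3(BJ)/def2-SVP in the gas phase, in electronic energy, between the separate, relaxed molecules of the two sides.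

That settles the values, and I turn to the distance of each barrier from the geometry's own level. I keep the order of the list. From B3LYP-D3(BJ)/def2-SVP to M06-2X/6-31G(d)//B3LYP-D3(BJ)/def2-SVP the barrier, counted from the separated molecules, moves by 0.4 kcal/mol: the two values count as about the same; both barriers are in electronic energy in the gas phase. I move on to the second entry. From B3LYP-D3(BJ)/def2-SVP to M06-2X/6-311+G(d,p)//B3LYP-D3(BJ)/def2-SVP the barrier, counted from the separated molecules, rises by 2.9 kcal/mol; both barriers are in electronic energy in the gas phase. The third entry is next. From B3LYP-D3(BJ)/def2-SVP to M06-2X/def2-TZVP//B3LYP-D3(BJ)/def2-SVP the barrier, counted from the separated molecules, rises by 4.8 kcal/mol; both barriers are in electronic energy in the gas phase. One entry remains. From B3LYP-D3(BJ)/def2-SVP to ωB97X-D/6-311+G(d,p)//B3LYP-D3(BJ)/def2-SVP the barrier, counted from the separated molecules, rises by 4.1 kcal/mol; both barriers are in electronic energy in the gas phase.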